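All the forecaster had to work with was a drawing, the list of bonds that change, the level and the medium; it had no computed energy, distance or charge to lean on. The drawing was this: `COC(=O)C[C:8]#[N+:4][S-:6].CC(=O)O[CH:9]=[CH2:2]>>COC(=O)C[C:8]1=[N:4][S:6][C@H:9](OC(C)=O)[CH2:2]1`. The step drawn here, read from left to right, is a 1,3-dipolar cycloaddition of a nitrile sulfide to an alkene. Partner A is `COC(=O)C[C:8]#[N+:4][S-:6]`, which bears N4, S6 and C8, and partner B is `[CH2:2]=[CH:9]OC(C)=O`, which bears C2 and C9.

On partner A, the methylene of the methyl ester side chain is joined to C8, C8 is triple-bonded to N4, and N4 carries S6, with a formal plus on nitrogen and a formal minus on sulfur. On partner B, C9 carries the acetoxy group and C2 is the bare methylene end of the alkene. Two new bonds form, C8-C2 and S6-C9. C2-C9 drops to a single bond, and C8-N4 goes from a triple bond in the drawing to a double bond. The product is a five-membered ring that keeps the acetoxy group and the ester side chain.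

The forecaster reasoned that only pi components would give way in this step; it expected a strongly exothermic reaction. From that it expected an early transition state with both forming bonds still long. The forecaster thought the acetoxy oxygen on C9 would feed electrons into the alkene and make C2 the nucleophilic end. It judged C8 to be the electrophilic end of the dipole. The forecaster expected C8-C2 to be the tighter contact for that reason. It expected S6-C9 to stay the longer contact, since sulfur should bond at a greater distance than carbon. The forecaster reasoned that the height of the barrier would be set by a reactive dipole and a small orbital gap to this alkene.

Now to the calculation. Energies are given in electronic energy at ωB97M-V/def2-TZVP//B3LYP-D3(BJ)/def2-SVP in the gas phase, unless something else is named, and a barrier is counted from the separated molecules. The path has a single stage. A chemist planning this reaction asks two things at the start: how much energy comes out, and how high the hill is. Over the whole step the calculation gives a reaction energy of -55.8 kcal/mol in electronic energy between the separate, relaxed molecules of the two sides at ωB97M-V/def2-TZVP//B3LYP-D3(BJ)/def2-SVP in the gas phase. The hill itself comes to a 7.1 kcal/mol barrier in electronic energy above the separated molecules at ωB97M-V/def2-TZVP//B3LYP-D3(BJ)/def2-SVP in the gas phase. The blind forecast of 14.0 kcal/mol for the barrier in electronic energy above the separated molecules at ωB97M-V/def2-TZVP//B3LYP-D3(BJ)/def2-SVP in the gas phase came out 6.9 kcal/mol too high.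

Getting the two molecules into their saddle-point shapes has a price. Partner A asks for 15.8 kcal/mol of electronic energy to distort partner A into its transition-state shape at B3LYP-D3(BJ)/def2-SVP in the gas phase. Partner B asks for 7.7 kcal/mol of electronic energy to distort partner B into its transition-state shape at B3LYP-D3(BJ)/def2-SVP in the gas phase. The contact between them is worth an electronic interaction energy of -22.6 kcal/mol between the two distorted partners at the transition state at B3LYP-D3(BJ)/def2-SVP in the gas phase.

Next comes the geometry of the saddle point, starting with the carbon end. The optimised structure has a C8-C2 distance of 2.19 Å at the transition state. The forecast of 2.20 Å for C8-C2 came out 0.01 Å too long, which counts as a hit. The closed ring has a C8-C2 distance of 1.51 Å at the product end of the path.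

The sulfur end comes next. Here the optimised structure has an S6-C9 distance of 2.84 Å at the transition state. The forecast of 2.60 Å for S6-C9 came out 0.24 Å too short. The closed ring has an S6-C9 distance of 1.85 Å at the product end of the path.

That leaves the question of how far the bonding has travelled. The charges are IAO charges and the bond orders are of Wiberg's kind, in the IAO basis, at B3LYP-D3(BJ)/def2-SVP. The two new bonds stand at a bond order of 0.29 for C8-C2 at the transition state and a bond order of 0.22 for S6-C9. The two multiple bonds of the drawing show a bond order of 2.19 for C8-N4 and a bond order of 1.62 for C2-C9. C8-C2 has covered 30% of the way to its product bond order, and S6-C9 has covered 23% of the way to its product bond order. The two forming bonds have made 26% of their change in bond order on average. The blind forecast that the transition state would be early holds: this is an early transition state.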